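How high is the barrier of the step `F[C@@H:5]([CH:4]=[CH2:8])[CH2:2][C:9](F)=[CH2:6]>>F/[CH:5]=[CH:4]\[CH2:8][CH2:6][C:9](F)=[CH2:2]`, and what does its transition state look like, set beside a forecast made from the structures alone? The forecaster could see the structures, the bonds that change, the level, the medium and the question; it could see no number of the calculation.

The step drawn here, read from left to right, is a Cope rearrangement.

The reactant is `[CH2:8]=[CH:4][C@H:5](F)[CH2:2][C:9](=[CH2:6])F`. It has two double bonds, C8-C4 and C9-C6, and C8 and C6 are their two methylene ends. Between the double bonds stand C5 and C2, joined by a single bond. C5 carries one fluorine and C9 carries the other. The product is `[CH2:2]=[C:9](F)[CH2:6][CH2:8]/[CH:4]=[CH:5]\F`. C5-C2 breaks and C8-C6 forms. C4-C5 rises to a double bond and C2-C9 rises to a double bond, while C8-C4 and C9-C6 each drop to a single bond. In the product, C8 and C6 are methylene groups bonded to each other, C2 is the methylene end of a double bond, C5 is an alkene carbon that keeps its fluorine, and C9 stays an alkene carbon with its fluorine.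

The forecaster mistakenly saw a shift in alkyl substitution, though each double bond carries a single alkyl group in both reactant and product, and reasoned that this shift would favour the product somewhat. It expected that moving a fluorine from a saturated carbon onto an alkene carbon would cost something in return. It concluded that the step would be close to thermoneutral and that the transition state would be central. The forecaster argued that the fluorine on C5 would withdraw electron density from the breaking bond and encourage its stretching. It judged that the fluorine on C9 would do little to pull the forming bond tighter. It expected C5-C2 to be slightly shorter than C8-C6 at the transition state. It expected a barrier close to that of the parent system without fluorine. It reasoned that the allylic fluorine would weaken the breaking bond and that the product, which it took to be more alkyl-substituted, would bring the barrier down somewhat.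

Now the calculation. Here the path runs in one stage. For the forming bond, the computed structures have C8-C6 at 1.55 Å at the product end of the path and C8-C6 at 2.05 Å at the transition state. The forecast of 2.15 Å for C8-C6 was 0.10 Å too long, which counts as a hit. The breaking bond starts from C5-C2 at 1.54 Å at the reactant end of the path, and the optimised saddle point has C5-C2 at 2.03 Å at the transition state. The forecast of 2.00 Å for C5-C2 was 0.03 Å too short, which counts as a hit. Side by side, C8-C6 at the transition state, 2.05 Å, and C5-C2, 2.03 Å, are about the same.

In what comes next, by bond order is meant the Wiberg bond order in the IAO basis, by charge the IAO charge, at B3LYP-D3(BJ)/def2-SVP. The optimised saddle point has a bond order of 0.49 for C8-C6 at the transition state and a bond order of 0.48 for C5-C2. The two bonds that become double stand with a bond order of 1.39 for C4-C5 and a bond order of 1.38 for C2-C9. The two bonds that become single stand with a bond order of 1.42 for C8-C4 and a bond order of 1.39 for C9-C6. C8-C6 has made 50% of its change in bond order, and C5-C2 has made 50% of its change in bond order. On average the two forming and breaking bonds stand at 50% of their change in bond order. As to the position of the transition state, the blind forecast that the transition state would be central holds: the transition state is central.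

The energies remain, and for them, unless the sentence names something else, read every energy as electronic energy at PBE0-D3(BJ)/def2-TZVP on geometries from B3LYP-D3(BJ)/def2-SVP in the gas phase and every barrier as measured from the minimum at the reactant end of the path. Reactant and product stand apart by a reaction energy of -2.2 kcal/mol in electronic energy between the minima at the two ends of the path at PBE0-D3(BJ)/def2-TZVP//B3LYP-D3(BJ)/def2-SVP in the gas phase. The climb to the transition state comes out as a 33.6 kcal/mol barrier in electronic energy above the minimum at the reactant end of the path at PBE0-D3(BJ)/def2-TZVP//B3LYP-D3(BJ)/def2-SVP in the gas phase. The blind forecast of 31.0 kcal/mol for the barrier in electronic energy above the minimum at the reactant end of the path at PBE0-D3(BJ)/def2-TZVP//B3LYP-D3(BJ)/def2-SVP in the gas phase was 2.6 kcal/mol too low.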